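Two bonds change in `n1c(CC)[c:6]([Cl:4])c(C2OC[C@@H](N=2)c2ccc(cc2)Cl)n1C.n1[n-:8]ccc1>>n1(C)nc(CC)[c:6](c1C1OC[C@@H](N=1)c1ccc(cc1)Cl)-[n:8]1nccc1.[Cl-:4]`: C6-N8 forms and C6-Cl4 breaks. In the substrate, C6 is a carbon of the five-membered ring with two adjacent nitrogens. On one side it has the ring carbon bearing the ethyl group, and on the other the ring carbon bearing a second five-membered ring, the one with oxygen and nitrogen in it. The other chlorine, on the benzene ring, stays put in the drawing. The pyrazolide carries its negative charge on N8 as drawn, and in the products the charge is on the chloride.

The change drawn is an attack by an anion at an aromatic carbon that carries a halogen.

As a synthetic chemist I want one number for this step, yet a single saddle point can carry several. How high is it? In which kind of energy? Counted from what?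

Throughout, gas-phase electronic energy is meant, counted from the separated molecules, if nothing else is said. A neural network potential named OrbMol v2 provided the geometries and energies.

The bare number comes straight from the structures: the calculation gives the step an 8.7 kcal/mol barrier, in electronic energy, above the separate molecules. The path was traced from one initial conformer.

What becomes of that number in free energy? One term needs explaining here. Low modes after Grimme means that the entropy of each vibration is placed between that of a harmonic oscillator and that of a free rotor, with softer vibrations nearer the rotor, while zero-point energy and enthalpy stay harmonic. Free energy (low modes treated after Grimme, at 298 K and 1 atm) in place of electronic energy lifts the barrier counted from the isolated molecules by 12.8 kcal/mol. The step now shows a 21.5 kcal/mol barrier, in free energy, above the separate molecules.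

Which zero do I take? A step with two partners offers two: the separated molecules, or the two partners held together as one unit on the reactant side. The electronic barrier is 24.5 kcal/mol higher from the complex of the two partners than from the separated molecules. The saddle point then shows a 33.2 kcal/mol barrier, in electronic energy, above the two partners' complex. Beside it stands a 33.5 kcal/mol barrier, in free energy, above the complex of both partners.

That leaves the product side. In the product, the pyrazole ring is bonded to C6 through N8, and Cl4 is chloride.

The step has a -31.3 kcal/mol reaction energy, in electronic energy, between the minima at either end, the products lying together as one complex (a count from the complex of the reactants, not from the separate molecules). The potential stands in for ωB97M-V/def2-TZVPD. To agree with DFT on like steps, the energy of the saddle point was lowered by three tenths of a kcal/mol.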